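The forecaster thought at once of a ring-closing addition of a four-carbon chain across a double bond. Let us put that on the whiteboard before we touch any number. The reaction as drawn is `F/[CH:5]=[CH:2]/[CH:7]=[CH2:3].CO/[CH:1]=[CH:4]/C#N>>CO[C@H:1]1[C@H:5](F)[CH:2]=[CH:7][CH2:3][C@@H:4]1C#N`. To have names for the two molecules: partner A is `[CH2:3]=[CH:7]/[CH:2]=[CH:5]/F`, which bears C2, C3, C5 and C7, and partner B is `CO/[CH:1]=[CH:4]/C#N`, which bears C1 and C4. On partner A the fluorine stands on C5, and C3 is the methylene end of the chain. On partner B the methoxy group stands on C1 and the cyano group on C4. Two bonds form, C3-C4 and C5-C1. In the product the fluorine, the methoxy group and the cyano group sit on three neighbouring ring carbons of a six-membered ring.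

Now the reasoning from the structures alone. The forecaster mistakenly reasoned that the cyano group should make C4 the place on its molecule where electron density is most welcome, when in fact that group makes the far carbon, C1, the electrophilic one. It reasoned that C3, which carries no substituent, would be the easiest end of the chain to bring in. From this the forecaster expected the contact between C3 and C4 to be the tighter of the two at the saddle point. For the other contact the forecaster argued that both carbons bear a heteroatom, and that the methoxy group should take away some of the appetite of C1 for electrons. The forecaster therefore expected C5 and C1 to stand clearly further apart. On the barrier the forecaster reasoned that a double bond pushed at one end and pulled at the other would be less eager than one that is only pulled. It also thought that pairing the two heteroatom-bearing carbons should cost something, so it expected a climb somewhat above that of a plainly activated addition of this kind. On the look of the saddle point, the forecaster pictured a ring only partly built and guessed a central transition state.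

We turn to the calculation, geometry first. The reacting atoms form a ring of six atoms at the transition state, and the arrangement is endo. For the contact at the methylene end, the optimised structure has C3-C4 measuring 2.20 Å at the transition state. On that distance, the forecast of 2.15 Å for C3-C4 was 0.05 Å too short, which counts as a hit. At the fluorine-bearing end we find C5-C1 measuring 2.24 Å. The forecast of 2.40 Å for C5-C1 was 0.16 Å too long. Both end at the same value, with C3-C4 measuring 1.54 Å at the product end of the path and C5-C1 measuring 1.54 Å.

Next we ask how high the climb is, and for that we need a convention: unless something else is named, an energy here is an electronic energy at B3LYP-D3(BJ)/def2-TZVP on geometries from B3LYP-D3(BJ)/def2-SVP in the gas phase, and a barrier is counted from the separated molecules. It helps to split the climb into what each molecule pays and what the pair gets back. In the calculation, the 21.9 kcal/mol of electronic energy to distort partner A, the 14.0 kcal/mol of electronic energy to distort partner B and the electronic interaction energy of -17.4 kcal/mol between them add up to the barrier of 18.5 kcal/mol in electronic energy above the separated molecules at B3LYP-D3(BJ)/def2-SVP in the gas phase. Between the two payments, the electronic distortion energy of partner B at B3LYP-D3(BJ)/def2-SVP in the gas phase, 14.0 kcal/mol, is smaller than that of partner A, 21.9 kcal/mol. For the climb itself we then obtain a 22.5 kcal/mol barrier in electronic energy above the separated molecules at B3LYP-D3(BJ)/def2-TZVP//B3LYP-D3(BJ)/def2-SVP in the gas phase. As to the height, the blind forecast of 23.0 kcal/mol for the barrier in electronic energy above the separated molecules at B3LYP-D3(BJ)/def2-TZVP//B3LYP-D3(BJ)/def2-SVP in the gas phase was 0.5 kcal/mol too high, which counts as a hit. Beyond the saddle point lies the cyclohexene, with a reaction energy of -31.0 kcal/mol in electronic energy between the separate, relaxed molecules of the two sides at B3LYP-D3(BJ)/def2-TZVP//B3LYP-D3(BJ)/def2-SVP in the gas phase.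

What remains is how far the bonds have come at the top. A word on terms before that: by bond order is meant the Wiberg bond order in the IAO basis, by charge the IAO charge, at B3LYP-D3(BJ)/def2-SVP. For the two new contacts, the bond order of C3-C4 at the transition state, 0.37, and that of C5-C1, 0.34, are about the same. Around the rest of the ring we read a bond order of 1.39 for C7-C2 at the transition state and a bond order of 1.36 for C4-C1. Expressed as progress, on average the two forming bonds stand at 37% of their change in bond order, and the computed measure of evenness is a synchronicity of 0.97 at the transition state. Where the saddle point lies along the way is our closing question: the blind forecast that the transition state would be central does not hold: the transition state is early. On the same geometries the more reliable ωB97M-V/def2-TZVP gives this step a barrier of 24.7 kcal/mol and a reaction energy of -41.1 kcal/mol.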